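In `C[C:4]1=[C:9](C)[C@@H:7](Br)[C:1]1=O>>C[C:4](/[C:9](C)=[CH:7]/Br)=[C:1]=O` the one bond that has to break is C1-C7, the ring single bond between the carbonyl carbon C1 and C7, the carbon that bears the bromine and a hydrogen. As drawn, from left to right, this step is an electrocyclic ring opening of a cyclobutenone to a vinylketene. No bond forms between atoms that stood apart in the reactant, so the rest of the job is moving double bonds around. Three other bonds change as drawn. C1-C4 rises to a double bond, which makes C1 the middle carbon of the ketene unit. C9-C7 rises to a double bond, and C7 keeps its bromine and its hydrogen. C4-C9, the double bond of the ring in the reactant, drops to a single bond.

The reactant is a four-membered ring with one carbonyl group. Each of C4 and C9 carries a methyl group, and neither methyl group takes part in the changes as drawn. The product has no ring: it is an open chain of carbons with the oxygen at one end and the bromine at the other.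

Bond orders are Wiberg bond orders in the IAO basis. A few plain questions come out of these structures. How high is the pass between the two ends? Does the path go over in one run, or does it stop at something in between? Where on the path does the top lie, and how much of C1-C7 is left at that place? How does the product end stand against the reactant end?

What follows is electronic energy at B3LYP-D3(BJ)/def2-SVP in the gas phase wherever nothing else is named, with each barrier counted from the minimum at the reactant end of the path. As for a stop on the way, the path runs in one stage.

Now to C1-C7, the ring bond that breaks. Which place on the stretch of bond change marks the middle of its change? C1-C7 reaches half of its change at 60% of the stretch of the path in which the bonds change.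

Now go to the top of the pass and look at the gap between C1 and C7 and at the bond order still in it. At 66% of the stretch of the path in which the bonds change the electronic energy at B3LYP-D3(BJ)/def2-SVP in the gas phase is 26.3 kcal/mol above the minimum at the reactant end of the path, with C1-C7 at 2.13 Å (bond order 0.38). The climb over this pass comes out as a barrier of 26.3 kcal/mol in electronic energy above the minimum at the reactant end of the path at B3LYP-D3(BJ)/def2-SVP in the gas phase, and beside it stands a barrier of 29.2 kcal/mol in electronic energy above the minimum at the reactant end of the path at ωB97M-V/def2-TZVP//B3LYP-D3(BJ)/def2-SVP in the gas phase.

And where on the stretch does that top sit? The transition state lies at 66% of the stretch of the path in which the bonds change. Which side of the stretch is that? Judged by how far the bond changes have come, the transition state is late.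

Now cross to the far side of the pass and look again at the gap between C1 and C7. At 96% of the stretch of the path in which the bonds change the electronic energy at B3LYP-D3(BJ)/def2-SVP in the gas phase is 18.0 kcal/mol above the minimum at the reactant end of the path, with C1-C7 at 2.50 Å (bond order 0.10). The point at 96% of that stretch is not the path's end: its energy stands 10.6 kcal/mol above the minimum at the product end of the path. The step carries a 7.4 kcal/mol reaction energy in electronic energy between the minima at the two ends of the path at B3LYP-D3(BJ)/def2-SVP in the gas phase.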